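`CC(=O)Nc1c[c:10]([O:1][CH2:6][CH:8]=[CH2:9])[cH:2][cH:3][cH:7]1`

The bonds to be made and broken are C2-C9 and O1-C6, in the step `CC(=O)Nc1c[c:10]([O:1][CH2:6][CH:8]=[CH2:9])[cH:2][cH:3][cH:7]1>>CC(=O)NC1=C[C:10](=[O:1])[C@H:2]([CH2:9][CH:8]=[CH2:6])[CH:3]=[CH:7]1`. Reading the two sides, C2-C9 forms between the ring carbon C2 and the end carbon C9 of the allyl chain, and O1-C6 breaks, which frees the chain from the ether oxygen. Other bonds of the drawing change with them: C10-O1 rises to a double bond, C6-C8 rises to a double bond, and C8-C9 drops to a single bond. In the six-membered carbon ring, C2-C10 and C2-C3 drop to single bonds, C3-C7 rises to a double bond, and C2 ends up bearing a hydrogen and the allyl chain.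

The step drawn here, read from left to right, is a Claisen-type [3,3]-sigmatropic rearrangement of an allyl vinyl or allyl aryl ether, sulfide or amine.

At which level was the saddle point found? The saddle point and the minima on both sides were optimised at B3LYP-D3(BJ)/def2-SVP, and each other level in this text is a single point on those geometries. At the saddle point, six of the eight labelled atoms form a ring, in a chair shape.

How high is the barrier at the geometry's own level? Unless something else is named, an energy here is an electronic energy at B3LYP-D3(BJ)/def2-SVP in the gas phase and a barrier is counted from the minimum at the reactant end of the path. The step carries a 32.9 kcal/mol barrier above the minimum at the reactant end of the path, in electronic energy at B3LYP-D3(BJ)/def2-SVP in the gas phase.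

What do the other levels give for this saddle point? One single point on these geometries returns a 34.6 kcal/mol barrier above the minimum at the reactant end of the path, in electronic energy at B3LYP/6-31G(d)//B3LYP-D3(BJ)/def2-SVP in the gas phase. Next in line stands a 35.9 kcal/mol barrier above the minimum at the reactant end of the path, in electronic energy at PBE0-D3(BJ)/def2-SVP//B3LYP-D3(BJ)/def2-SVP in the gas phase. The level after that returns a 38.4 kcal/mol barrier above the minimum at the reactant end of the path, in electronic energy at M06-2X/6-311+G(d,p)//B3LYP-D3(BJ)/def2-SVP in the gas phase. The same method with another basis set yields a 39.8 kcal/mol barrier above the minimum at the reactant end of the path, in electronic energy at M06-2X/def2-TZVP//B3LYP-D3(BJ)/def2-SVP in the gas phase. Last stands a 38.8 kcal/mol barrier above the minimum at the reactant end of the path, in electronic energy at ωB97M-V/def2-TZVP//B3LYP-D3(BJ)/def2-SVP in the gas phase.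

And what separates the two ends of the path? The step comes with a reaction energy that comes to 9.0 kcal/mol between the minima at the two ends of the path, in electronic energy at B3LYP-D3(BJ)/def2-SVP in the gas phase. The single points on the same minima return a reaction energy that comes to 9.3 kcal/mol between the minima at the two ends of the path, in electronic energy at B3LYP/6-31G(d)//B3LYP-D3(BJ)/def2-SVP in the gas phase and a reaction energy that comes to 8.7 kcal/mol between the minima at the two ends of the path, in electronic energy at PBE0-D3(BJ)/def2-SVP//B3LYP-D3(BJ)/def2-SVP in the gas phase. Then come a reaction energy that comes to 9.4 kcal/mol between the minima at the two ends of the path, in electronic energy at M06-2X/6-311+G(d,p)//B3LYP-D3(BJ)/def2-SVP in the gas phase and a reaction energy that comes to 11.1 kcal/mol between the minima at the two ends of the path, in electronic energy at M06-2X/def2-TZVP//B3LYP-D3(BJ)/def2-SVP in the gas phase. The remaining single point gives a reaction energy that comes to 8.0 kcal/mol between the minima at the two ends of the path, in electronic energy at ωB97M-V/def2-TZVP//B3LYP-D3(BJ)/def2-SVP in the gas phase.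

How far does each barrier stand from the one at the geometry's own level? Taking the levels in the same order, from B3LYP-D3(BJ)/def2-SVP to B3LYP/6-31G(d)//B3LYP-D3(BJ)/def2-SVP the barrier, counted from the minimum at the reactant end of the path, rises by 1.7 kcal/mol; both barriers are in electronic energy in the gas phase. Next, from B3LYP-D3(BJ)/def2-SVP to PBE0-D3(BJ)/def2-SVP//B3LYP-D3(BJ)/def2-SVP the barrier, counted from the minimum at the reactant end of the path, rises by 3.0 kcal/mol; both barriers are in electronic energy in the gas phase. For the following level, from B3LYP-D3(BJ)/def2-SVP to M06-2X/6-311+G(d,p)//B3LYP-D3(BJ)/def2-SVP the barrier, counted from the minimum at the reactant end of the path, rises by 5.5 kcal/mol; both barriers are in electronic energy in the gas phase. With the other basis set, from B3LYP-D3(BJ)/def2-SVP to M06-2X/def2-TZVP//B3LYP-D3(BJ)/def2-SVP the barrier, counted from the minimum at the reactant end of the path, rises by 6.9 kcal/mol; both barriers are in electronic energy in the gas phase. Finally, from B3LYP-D3(BJ)/def2-SVP to ωB97M-V/def2-TZVP//B3LYP-D3(BJ)/def2-SVP the barrier, counted from the minimum at the reactant end of the path, rises by 5.9 kcal/mol; both barriers are in electronic energy in the gas phase.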